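Look at the groups first. In the furan `Cl[c:8]1[cH:5][cH:3][cH:1]o1`, a chlorine sits on C8, right next to the ring oxygen, and C1, on the other side of that oxygen, carries a hydrogen. In the aldehyde `[O:2]=[CH:9]C1CC1`, C9 carries a hydrogen and a cyclopropyl group and is doubly bonded to O2. Written out in full, the step is `Cl[c:8]1o[cH:1][cH:3][cH:5]1.C1CC1[CH:9]=[O:2]>>Cl[C@:8]12O[C@H:1]([CH:3]=[CH:5]1)[C@@H:9](C1CC1)[O:2]2`. The step drawn here, read from left to right, is a hetero-Diels-Alder reaction of a diene with a heterodienophile.

Which atoms are the ends of the diene? They are C1 and C8, with C3 and C5 between them. Which new bonds do you draw? C1-C9 forms, and C8-O2 forms. C9-O2 drops to a single bond. In the furan ring, C1-C3 and C5-C8 drop to single bonds, and C3-C5 rises to a double bond. What is new in the product? It is a bicyclic skeleton with C1 and C8 as its bridgeheads, and the old ring oxygen now spans these two atoms as a one-atom bridge. C8 bears the chlorine and two oxygens, while C1 keeps its hydrogen and C9 bears O2, its hydrogen and the cyclopropyl group.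

The two barriers told here count from the separated molecules; in this class two molecules meet at the saddle point; all at B3LYP-D3(BJ)/def2-SVP in the gas phase, the geometries and harmonic frequencies too. The energy that vibrations keep at absolute zero, the zero-point energy, differs between starting point and saddle point: that difference is added to the electronic barrier. A correction of +1.3 kcal/mol leads from this step's barrier of 26.3 kcal/mol in electronic energy to 27.6 kcal/mol with zero-point energy. 630 steps of the class are counted: their median correction is +2.0 kcal/mol, and four of five run from +1.4 kcal/mol to +2.5 kcal/mol; this step's correction lies under that range. The rule to carry over: electronic barrier plus 2.0 kcal/mol gives the barrier with zero-point energy, within 0.6 kcal/mol for at least four in five counted steps. Applied here the rule yields 28.3 kcal/mol, the calculation 27.6 kcal/mol; that leaves 0.7 kcal/mol, which is outside the margin.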